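At the reactant end of the path, before any bond has started to change, the molecule is an open chain, and the reaction as drawn closes that chain: `C[Si](C)(C)[C:2](=[CH2:7])[CH-:9][N+:1]#[C:4]C>>C[Si](C)(C)[C:2]1=[CH:9][N:1]=[C:4](C)[CH2:7]1`. The step drawn here, read from left to right, is a 1,5-electrocyclisation of a C-vinyl nitrile ylide. The reactant `[CH2:7]=[C:2]([CH-:9][N+:1]#[C:4]C)[Si](C)(C)C` is neutral overall and carries two formal charges: a plus on N1 and a minus on C9. Read along its backbone, it runs from the methylene end C7 through C2, C9 and N1 to C4. C7 is joined to C2 by a double bond and bears two hydrogens. C2 bears the trimethylsilyl group, with the silicon attached directly to that carbon. C9 bears one hydrogen and stands between C2 and N1. N1 is joined to C4 by a triple bond, and C4 bears a methyl group. The two ends of this chain of five atoms are thus C7 and C4, and these are the atoms that must meet. The product `C[C:4]1=[N:1][CH:9]=[C:2]([Si](C)(C)C)[CH2:7]1` is a neutral five-membered ring of four carbons and one nitrogen. One new bond closes it: C4-C7 forms. No bond breaks outright. Three further bonds change their drawn order. C2-C7 drops to a single bond. C9-C2 rises to a double bond. C4-N1 goes from the triple bond of the reactant to the double bond of the product. C9-N1 is drawn as a single bond on both sides. The formal charges on N1 and C9 are gone in the product. Each group stays where it stood: the trimethylsilyl group remains on C2, now a carbon of the ring's carbon-carbon double bond, and the methyl group remains on C4, now the carbon of the ring's carbon-nitrogen double bond. C7 keeps both hydrogens and becomes the ring's methylene, between C2 and C4. C9 keeps its hydrogen and lies between C2 and N1. No atom leaves the molecule, so reactant and product are isomers. Energies are electronic, at B3LYP-D3(BJ)/def2-SVP in the gas phase, counted from the minimum at the reactant end of the path; how far a bond has come means the share made of its change in Wiberg bond order between the path's two ends. The step has a barrier of 11.1 kcal/mol and a reaction energy of -44.5 kcal/mol. The saddle point in numbers: C4-C7 2.46 Å (bond order 0.31). The 66 steps of its class, computed alike, have a median of 25% for how far the forming bond has come at the saddle point, and eight of ten lie between 24% and 25%; here it is 24%: this step lies at the lower edge of that span, within a point of its end. These steps split at their median reaction energy, -42.9 kcal/mol: the more downhill half has its saddle points at a median of 24%, the other half at 25%: within a point of each other: in this class the two halves do not part; this step is of the more downhill half. Beside two other classes computed alike, from the most downhill on, each with its median reaction energy and the median of how far the bonds have come at its saddle points: this step's class, 66 steps: -42.9 kcal/mol, 25%; a [2+2] cycloaddition of two ketenes to a cyclobutane-1,3-dione, 68 steps: -27.8 kcal/mol, 39%; a retro-hetero-Diels-Alder loss of carbon dioxide from a 3,6-dihydro-2-pyranone to a diene, 494 steps: -0.4 kcal/mol, 53%. A next step of this step's class has one point to allow for around the class's median: eight of ten or more of its steps keep within that. B3LYP-D3(BJ)/def2-SVP puts this step's reaction energy too high: on the same geometries ωB97M-V/def2-TZVP gives -53.7 kcal/mol. At ωB97M-V/def2-TZVP the median reaction energy for this step's class would be about -51 kcal/mol in place of -42.9 kcal/mol.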